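Student: How close can one get to the transition state of this allyl shift from sulfur to carbon by looking at the drawn structures alone?

Tutor: Let us follow somebody who tried. On seeing the structures, the forecaster thought of a single pericyclic reorganisation with no intermediate along the way. The reactant is `c1ccc(O[C:1]([S:9][CH2:5][CH:7]=[CH2:8])=[CH2:3])cc1` and the product is `c1ccc(O[C:1](=[S:9])[CH2:3][CH2:8][CH:7]=[CH2:5])cc1`. In the drawing C1 carries the phenoxy oxygen, the sulfur S9 and the methylene end C3. The allyl group hangs on S9 through C5. C3-C8 forms and S9-C5 breaks. C1-S9 rises to a double bond, and C3-C1 drops to a single bond. In the allyl part C5-C7 rises to a double bond, and C7-C8 drops to a single bond. The six reacting atoms form a ring at the saddle point, and the path treated here is the boat.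

Now the reasoning toward the barrier. The forecaster reasoned that the phenoxy group on C1 would feed electron density toward C3 and would steady C1 as the sulfur bond stretches. It thought that the soft bond from sulfur to C5 should be easy to stretch, and that the thiocarbonyl product should make the step run toward lower energy. The boat arrangement was expected to cost something against a chair, so the forecaster expected a barrier set by these opposing influences. For the geometry, the forecaster expected the breaking bond to sulfur to be the longer of the two partial bonds, since it judged such bonds to be long by nature. The forecaster assumed that making and breaking would be roughly balanced and that the driving force would be moderate, so the saddle point should lie in the middle of the path.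

Then the calculation, starting with the geometry. The optimised saddle point has C3-C8 at 2.30 Å at the transition state, on its way to C3-C8 at 1.55 Å at the product end of the path. On this new carbon-carbon contact, the blind forecast of 2.25 Å for C3-C8 at the transition state was 0.05 Å too short, which counts as a hit. The bond to sulfur starts with S9-C5 at 1.85 Å at the reactant end of the path and reaches S9-C5 at 2.39 Å at the transition state. The forecast of 2.45 Å for S9-C5 was 0.06 Å too long, which counts as a hit. The structure is a true saddle point with a single imaginary frequency of 374i cm-1.

Next the height of the climb, which needs a convention: unless something else is named, an energy here is a free energy (low modes after Grimme, 1 M) at ωB97M-V/def2-TZVP on geometries from B3LYP-D3(BJ)/def2-SVP in the gas phase, and a barrier is counted from the reactant at its lowest located minimum. The calculation finds a barrier of 28.7 kcal/mol in free energy (low modes after Grimme, 1 M) above the reactant at its lowest located minimum at ωB97M-V/def2-TZVP//B3LYP-D3(BJ)/def2-SVP in the gas phase. As to that height, the blind forecast of 28.0 kcal/mol for the barrier in free energy (low modes after Grimme, 1 M) above the reactant at its lowest located minimum at ωB97M-V/def2-TZVP//B3LYP-D3(BJ)/def2-SVP in the gas phase was 0.7 kcal/mol too low, which counts as a hit.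

What remains is how far the bonds have come, and here charges are IAO charges and bond orders are Wiberg bond orders in the IAO basis, at B3LYP-D3(BJ)/def2-SVP. In the computed bond orders, C3-C8 has made 33% of its change in bond order at the transition state, while S9-C5 has made 54% of its change in bond order. By this measure breaking runs ahead of making, whereas the forecaster had assumed that the two would be roughly balanced. Over both, the two forming and breaking bonds have made 44% of their change in bond order on average. Regarding the position on the path, the blind forecast that the transition state would be central holds: this is a central transition state.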